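`[CH3:8][OH:9].CC(C)OC[C:3](C)=[O:4]>>[CH2:8]=[O:9].CC(C)OC[C@H:3](C)[OH:4]`

`[CH3:8][OH:9].C[C:3](CCC#N)=[O:4]>>[CH2:8]=[O:9].C[C@H:3](CCC#N)[OH:4]`

Taken from left to right as drawn, the one reaction is an uncatalysed transfer of two hydrogens from an alcohol to a carbonyl group and so is the other.

In the isopropoxy member and in the cyanomethyl member alike, the left-hand side holds methanol, with H8 on its carbon C8 and H9 on its oxygen O9, and a methyl ketone, with carbonyl carbon C3 and carbonyl oxygen O4. The right-hand side of each holds formaldehyde, made up of C8 and O9, and a secondary alcohol, in which C3 carries the former H8 and O4 carries the former H9. Two bonds are new on the right-hand side, H8-C3 and H9-O4, and two are gone, H8-C8 and O9-H9. C8-O9 rises to a double bond, and C3-O4 drops to a single bond. The one group that is changed is the substituent on the methylene carbon bonded to C3: an isopropoxy group, attached through its oxygen, in the isopropoxy member, and a cyanomethyl group, attached through its carbon, in the cyanomethyl member. On both sides that methylene carbon lies between the group and C3, in the ketone as in the alcohol.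

Lower means more negative or less positive, and a lower member is named only where the two differ by more than 1.0 kcal/mol; the level B3LYP-D3(BJ)/def2-SVP and electronic energy are common to the four reaction energies; for both members the reaction energy is taken between the separate, relaxed molecules of the two sides, right-hand side less left-hand side; in the solvent model no structure is relaxed again: reactants and products stand as optimised in the gas phase. For the reaction energy in the gas phase the calculation returns 4.9 kcal/mol for the isopropoxy member and 7.6 kcal/mol for the cyanomethyl member; the two differ by 2.7 kcal/mol, with the isopropoxy member the lower. The isopropoxy member's reaction energy in a conductor-like polarizable continuum model of acetonitrile amounts to 6.4 kcal/mol, the cyanomethyl member's to 9.3 kcal/mol: the isopropoxy member is lower in reaction energy by 2.9 kcal/mol. Subtracting the isopropoxy member's reaction energy from the cyanomethyl member's gives the energy of a formal exchange: the cyanomethyl member's reaction forwards, the isopropoxy member's backwards. The step from the gas phase to the conductor-like model of acetonitrile changes the reaction energy of the isopropoxy member by +1.5 kcal/mol and that of the cyanomethyl member by +1.7 kcal/mol; that takes the difference from +2.7 kcal/mol to +2.9 kcal/mol: a change of 0.2 kcal/mol. In this class, where 242 pairs of 215 reactions are counted, this change of medium shifts a reaction energy by 0.8 kcal/mol and the difference within a pair by 0.5 kcal/mol, median sizes; in eight pairs out of ten the difference changes by at most 1.1 kcal/mol; 153 pairs can be ranked in the gas phase, and in the conductor-like model of acetonitrile the ranking is unchanged in 143, reversed in none and lost, as too close, in 10; this pair was itself counted. In the case of one more pair from this class, take the difference in the conductor-like model of acetonitrile to be its value in the gas phase: within 1.1 kcal/mol of that value eight times out of ten; the lower member stays the lower in 143 of 153 pairs that can be ranked; the 0.5 kcal/mol of a difference compares with 0.8 kcal/mol for a reaction energy on its own: larger, though not double; the 1.1 kcal/mol reflects how the differences scatter, not how accurate the continuum model is. In this pair the difference changes by 0.2 kcal/mol, within the rule's 1.1 kcal/mol; in the gas phase as in the conductor-like model of acetonitrile, the lower reaction energy belongs to the isopropoxy member.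

How often such an estimate holds was counted on some computed cases of the class; for further cases it may hold less often.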